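On seeing `Cl[C:6]#[N+:4][N-:9]c1ccccc1.CS(=O)(=O)[C:7](C)=[CH2:8]>>CS(=O)(=O)[C@@:7]1(C)[C:6](Cl)=[N:4][N:9](c2ccccc2)[CH2:8]1`, the forecaster judged that the methylsulfonyl group on C7 would make the double bond between C7 and C8 electron-poor. It reasoned that the molecule bearing N9 would be electron-rich and would donate into that double bond.

As drawn, from left to right, this step is a 1,3-dipolar cycloaddition of a nitrile imine to an alkene.

Partner A is `Cl[C:6]#[N+:4][N-:9]c1ccccc1`, which bears N4, C6 and N9, and partner B is `[CH2:8]=[C:7](C)S(C)(=O)=O`, which bears C7 and C8.

Which ends should meet, and what should that cost? The forecaster reasoned that C6 should be the better donor end of partner A. It expected C8 to be the more electrophilic carbon of partner B, and it expected the electronics to favour a bond from C6 to C8. The drawn product has C6 bonded to C7 and N9 bonded to C8. The forecaster reasoned that this mismatch should raise the barrier somewhat. It still expected partner A to be very reactive.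

What should the transition state look like? The forecaster reasoned that the carbon end of partner A should bond a little more readily. It expected C6-C7 to be slightly shorter than N9-C8. Both distances should stay well above those of finished single bonds. A strongly exothermic ring closure should go with an early transition state as well.

Now for the energies. Here the level is PBE0-D3(BJ)/def2-TZVP//B3LYP-D3(BJ)/def2-SVP in the gas phase, energies are told in electronic energy and a barrier is measured from the separated molecules, save where something else is named. From the two reactants to the ring, the calculation gives a reaction energy of -73.1 kcal/mol in electronic energy between the separate, relaxed molecules of the two sides at PBE0-D3(BJ)/def2-TZVP//B3LYP-D3(BJ)/def2-SVP in the gas phase.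

How high is the barrier? The saddle point has a single imaginary frequency of 227i cm-1. The climb to it comes out as a barrier that comes to 3.8 kcal/mol in electronic energy above the complex of the two partners at PBE0-D3(BJ)/def2-TZVP//B3LYP-D3(BJ)/def2-SVP in the gas phase. Next stands a barrier that comes to -1.8 kcal/mol in electronic energy above the separated molecules at PBE0-D3(BJ)/def2-TZVP//B3LYP-D3(BJ)/def2-SVP in the gas phase. The blind forecast of 11.5 kcal/mol for the barrier in electronic energy above the separated molecules at PBE0-D3(BJ)/def2-TZVP//B3LYP-D3(BJ)/def2-SVP in the gas phase came out 13.3 kcal/mol too high. The separated molecules first bind to a complex that lies 5.6 kcal/mol below them; the saddle point lies above that complex and below the separated molecules: hence the minus sign.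

What does each partner spend in reaching that geometry? The electronic distortion energy of partner A at B3LYP-D3(BJ)/def2-SVP in the gas phase, 7.9 kcal/mol, is larger than that of partner B, 4.4 kcal/mol. Against this stands an electronic interaction energy of -19.2 kcal/mol between the two distorted partners at the transition state at B3LYP-D3(BJ)/def2-SVP in the gas phase.

Which way does charge go? On the frontier orbitals, the gap from the HOMO of partner A to the LUMO of partner B at B3LYP-D3(BJ)/def2-SVP, 5.1 eV, and the gap from the HOMO of partner B to the LUMO of partner A at B3LYP-D3(BJ)/def2-SVP, 5.3 eV, are about the same. By bond order is meant the Wiberg bond order in the IAO basis, by charge the IAO charge, at B3LYP-D3(BJ)/def2-SVP. In the calculation, partner A has given up 0.08 e of charge at the transition state, and partner B has taken up 0.08 e of charge at the transition state.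

How long are the forming bonds at the saddle point? The optimised structure has C6-C7 measuring 2.37 Å at the transition state, and the forecast of 2.32 Å for C6-C7 came out 0.05 Å too short, which counts as a hit. Alongside it stands N9-C8 measuring 2.39 Å. The forecast of 2.40 Å for N9-C8 came out 0.01 Å too long, which counts as a hit. The finished ring has C6-C7 measuring 1.52 Å at the product end of the path and N9-C8 measuring 1.46 Å.

How far have the bonds come at the saddle point? The calculation finds a C6-C7 bond order of 0.20 at the transition state and an N9-C8 bond order of 0.21. The older bonds among the reacting atoms carry a C6-N4 bond order of 2.00, a C7-C8 bond order of 1.67 and an N4-N9 bond order of 1.43. Along the path the bonds change in one stage. At the transition state, N9-C8 and C6-C7 are about equally far along, with a synchronicity of 0.99 at the transition state. The two forming bonds have made 20% of their change in bond order on average at the transition state. The blind forecast that the transition state would be early holds: this is an early transition state.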